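Notes to self on one swapped group, starting from the drawing. The reaction is `C[N-:2][N+:6]#[C:9]c1ccc(F)cc1.C[C:1]#[C:8]Br>>C[n:2]1[n:6][c:9](-c2ccc(F)cc2)[c:1](C)[c:8]1Br`. The dipole `C[N-:2][N+:6]#[C:9]c1ccc(F)cc1` has a methyl group on N2, N6 in the middle and a 4-fluorophenyl ring on C9. The alkyne partner `C[C:1]#[C:8]Br` has a methyl group on C1 and a bromine on C8, and it stands unchanged in both reactions. The other member starts from `C[N-:2][N+:6]#[C:9]C(F)(F)F`, with a trifluoromethyl group on C9 and the rest as before. The group that varies therefore sits directly on a reacting atom. C9-C1 forms, N2-C8 forms, and the product is a pyrazole ring of five atoms.

The forecaster reasoned that the aryl ring would conjugate with the dipole. The forecaster argued that bending at C9 would give up part of that conjugation. The forecaster thought that the trifluoromethyl group would leave the charge concentrated on C9 and N2. It reasoned that the same group would pull down both frontier orbitals of the dipole. A less stabilized and more electrophilic dipole should engage the bromoalkyne more readily. The forecaster expected the trifluoromethyl member to have the lower barrier. The forecaster guessed a figure for the gap as well.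

Here the level is ωB97M-V/def2-TZVP//B3LYP-D3(BJ)/def2-SVP in the gas phase, energies are told in electronic energy and a barrier is measured from the complex of the two partners, save where something else is named. On the ordering of the two members, the blind forecast that the trifluoromethyl member would have the lower barrier does not hold: the barrier in electronic energy above the complex of the two partners at ωB97M-V/def2-TZVP//B3LYP-D3(BJ)/def2-SVP in the gas phase for the trifluoromethyl member, 13.2 kcal/mol, is higher than that for the 4-fluorophenyl member, 11.9 kcal/mol. The blind forecast of 2.5 kcal/mol for the gap by which the trifluoromethyl member would lie below the other, both barriers taken in electronic energy above the complex of the two partners at ωB97M-V/def2-TZVP//B3LYP-D3(BJ)/def2-SVP in the gas phase, came out 3.8 kcal/mol too large. Set side by side, the barrier in electronic energy above the complex of the two partners at ωB97M-V/def2-TZVP//B3LYP-D3(BJ)/def2-SVP in the gas phase of the 4-fluorophenyl member lies 1.3 kcal/mol below that of the trifluoromethyl member.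

Now the transition states, one forming bond at a time. By bond order is meant the Wiberg bond order in the IAO basis, at B3LYP-D3(BJ)/def2-SVP. The bond to ask about next is C9-C1, at the atom that carries the varied group. At this bond, C9-C1 at the transition state of the 4-fluorophenyl member, 2.45 Å, is longer than that bond at the transition state of the trifluoromethyl member, 2.38 Å. Turning to N2-C8, at the nitrogen with the methyl group, N2-C8 at the transition state of the 4-fluorophenyl member, 2.38 Å, is shorter than that bond at the transition state of the trifluoromethyl member, 2.45 Å.

Next, the progress of the two bonds. Across the pair, the two members are about the same in the share of its change in bond order that C9-C1 has made and the share of its change in bond order that N2-C8 has made, all at the transition state. Member by member, at the transition state of the trifluoromethyl member, C9-C1 and N2-C8 are about equally far along. Likewise, at the transition state of the 4-fluorophenyl member, N2-C8 and C9-C1 are about equally far along. Along the path, the transition state is early in both members. For the whole step, the reaction energy in electronic energy between the minima at the two ends of the path at ωB97M-V/def2-TZVP//B3LYP-D3(BJ)/def2-SVP in the gas phase for the trifluoromethyl member, -117.1 kcal/mol, is lower than that for the 4-fluorophenyl member, -112.6 kcal/mol.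

Does the barrier go with a forming distance at the transition state?

In this pair the lower barrier in electronic energy above the complex of the two partners at ωB97M-V/def2-TZVP//B3LYP-D3(BJ)/def2-SVP in the gas phase goes with the shorter N2-C8 distance at the transition state.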